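The bonds to be made and broken can be read from the reaction as drawn, `C[Si](C)(C)C[C:2]#[C:6][C@H:1](C)[O:4][S:5]C>>C[Si](C)(C)C[C:2]([S@:5](C)=[O:4])=[C:6]=[CH:1]C`: C2-S5 forms and C1-O4 breaks. The step drawn here, read from left to right, is a [2,3]-sigmatropic rearrangement of a propargylic sulfenate to an allenyl sulfoxide. In the reactant, S5 carries a methyl group and is bonded to O4, and O4 is bonded to C1, which bears a methyl group and a hydrogen. C1 is joined to C6, and C6 is triple-bonded to C2, which bears the trimethylsilylmethyl group. Three further bonds belong to the change. C6-C1 rises to a double bond, O4-S5 rises to a double bond, and C2-C6, drawn triple in the reactant, is drawn double in the product. At the transition state, the reacting atoms form a ring of five atoms.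

How high is the saddle point between these two structures? How does its height depend on the kind of energy quoted? From which minimum is it counted? And where does the step lead?

Here, unless something else is named, barriers are counted from the reactant at its lowest located minimum and given in electronic energy, in the gas phase, at ωB97M-V/def2-TZVP//B3LYP-D3(BJ)/def2-SVP. On this convention the step has a barrier that comes to 24.7 kcal/mol above the reactant at its lowest located minimum, in electronic energy at ωB97M-V/def2-TZVP//B3LYP-D3(BJ)/def2-SVP in the gas phase.

Zero-point energy is the vibrational energy that a molecule retains even in its lowest vibrational state. Once this term enters, the step has a barrier that comes to 22.9 kcal/mol above the reactant at its lowest located minimum, in electronic energy with zero-point energy at ωB97M-V/def2-TZVP//B3LYP-D3(BJ)/def2-SVP in the gas phase. The next rung of the ladder is a barrier that comes to 22.8 kcal/mol above the reactant at its lowest located minimum, in enthalpy at ωB97M-V/def2-TZVP//B3LYP-D3(BJ)/def2-SVP in the gas phase. The free-energy count yields a barrier that comes to 23.2 kcal/mol above the reactant at its lowest located minimum, in free energy (harmonic, 1 atm) at ωB97M-V/def2-TZVP//B3LYP-D3(BJ)/def2-SVP in the gas phase. A different treatment of the low modes gives a barrier that comes to 23.0 kcal/mol above the reactant at its lowest located minimum, in free energy (low modes after Grimme, 1 atm) at ωB97M-V/def2-TZVP//B3LYP-D3(BJ)/def2-SVP in the gas phase. The standard state is the final setting, and here the step has a barrier that comes to 23.2 kcal/mol above the reactant at its lowest located minimum, in free energy (harmonic, 1 M) at ωB97M-V/def2-TZVP//B3LYP-D3(BJ)/def2-SVP in the gas phase, along with a barrier that comes to 23.0 kcal/mol above the reactant at its lowest located minimum, in free energy (low modes after Grimme, 1 M) at ωB97M-V/def2-TZVP//B3LYP-D3(BJ)/def2-SVP in the gas phase.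

The same terms can also be stated as shifts. For the vibrational ground-state term, the barrier, counted from the reactant at its lowest located minimum, falls by 1.8 kcal/mol when electronic energy with zero-point energy takes the place of electronic energy at B3LYP-D3(BJ)/def2-SVP in the gas phase. For the thermal term, the barrier, counted from the reactant at its lowest located minimum, falls by 1.9 kcal/mol when enthalpy takes the place of electronic energy at B3LYP-D3(BJ)/def2-SVP in the gas phase. For the full thermal correction, the barrier, counted from the reactant at its lowest located minimum, falls by 1.5 kcal/mol when free energy (harmonic, 1 atm) takes the place of electronic energy at B3LYP-D3(BJ)/def2-SVP in the gas phase.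

A single molecule reacts here, so the zero of the count is a minimum of that molecule. So far the count has started from the reactant at its lowest located minimum. The minimum at the reactant end of the path is a starting point of its own, and from it the step has a barrier that comes to 24.7 kcal/mol above the minimum at the reactant end of the path, in electronic energy at ωB97M-V/def2-TZVP//B3LYP-D3(BJ)/def2-SVP in the gas phase.

The path ends at the allenyl sulfoxide `CC=C=C(C[Si](C)(C)C)[S@](C)=O`. The step has a reaction energy of 2.6 kcal/mol between the minima at the two ends of the path, in electronic energy at ωB97M-V/def2-TZVP//B3LYP-D3(BJ)/def2-SVP in the gas phase. It also has a reaction energy of 10.3 kcal/mol between the minima at the two ends of the path, in electronic energy at B3LYP-D3(BJ)/def2-SVP in the gas phase. By experiment this kind of rearrangement runs downhill, even where a calculation makes it uphill: in solution, propargylic sulfenates as a rule turn wholly into the allenyl sulfoxides.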